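Let us look at the molecule before anything else. The reactant is `NCON`, with labels `[NH2:3][O:1][CH2:9][NH2:5]`. You see a chain of four heavy atoms: N3, then O1, then the methylene carbon C9, then N5. N3 is an amino nitrogen bonded to oxygen, and it bears H3. N5 is an amino nitrogen bonded to carbon. O1 sits between N3 and C9.

What has to happen? The products are `[H]/[N:3]=[O+:1]/[CH2-:9]` and ammonia, `[NH3:5]`. The bond N3-H3 breaks. The bond N5-H3 forms. The bond C9-N5 breaks. Count the reacting atoms H3, N3, O1, C9 and N5, and you find a ring of five at the transition state. The fragment that stays carries a formal positive charge on O1 and a formal negative charge on C9.

Now, what would you guess with the structures alone? A forecaster who saw no number tried this. The forecaster reasoned that an amine nitrogen should leave poorly unless it takes up a hydrogen as it goes. It expected the bond between carbon and nitrogen to stretch first, and it expected the departing nitrogen to pick up the hydrogen afterwards. The forecaster thought that a charge-separated fragment made from a neutral molecule should lie high in energy, so the transition state should be late. The forecaster pictured one continuous passage without a hidden intermediate. It reasoned that a cyclic hydrogen shift combined with charge separation should cost a great deal of energy.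

Two conventions before we walk the path. For the energies, the level is B3LYP-D3(BJ)/def2-SVP in the gas phase and the energies are given in electronic energy, unless something else is named; a barrier is counted from the minimum at the reactant end of the path. For the bonds, bond orders are Wiberg bond orders in the IAO basis and charges are IAO charges.

Start at the reactant end and look at where H3 stands between its two nitrogens. The calculation gives the following there: 3% into the stretch of the path in which the bonds change, the electronic energy at B3LYP-D3(BJ)/def2-SVP in the gas phase stands at 4.6 kcal/mol above the minimum at the reactant end of the path; N5-H3 is 1.88 Å long (bond order 0.07), C9-N5 is 1.49 Å long (1.00), N3-H3 is 1.03 Å long (0.85).

Where is the top of the path? According to the calculation, the transition state lies at 65% of the stretch of the path in which the bonds change. On the position: the blind forecast that the transition state would be late holds: judged by how far the bond changes have come, the transition state is late.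

Now go beyond the top and look at the same three bonds again, above all at the distance between C9 and N5. In the calculation, 76% into the stretch of the path in which the bonds change, the electronic energy at B3LYP-D3(BJ)/def2-SVP in the gas phase stands at 55.7 kcal/mol above the minimum at the reactant end of the path; N5-H3 is 1.05 Å long (bond order 0.80), C9-N5 is 2.15 Å long (0.29), N3-H3 is 1.88 Å long (0.12).

How do the two bonds to H3 behave relative to each other? The calculation finds that along the path N5-H3 and N3-H3 change together. And the heavy-atom bond against the hydrogen transfer? On the sequence: the blind forecast that C9-N5 would change before N3-H3 along the path has the numbers leaning against it: the bond orders beyond the top put N3-H3 ahead, though not by enough on every measure for a firm call.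

Does the passage show any pause on the way? On the shape of the path: the forecast that the path would run in one stage holds: the path runs in one stage.

How high is the top? For this path the calculation gives a barrier of 56.2 kcal/mol in electronic energy above the minimum at the reactant end of the path at B3LYP-D3(BJ)/def2-SVP in the gas phase. On the same geometries the second level gives a barrier of 59.8 kcal/mol in electronic energy above the minimum at the reactant end of the path at ωB97M-V/def2-TZVP//B3LYP-D3(BJ)/def2-SVP in the gas phase. As for the height, the blind forecast of 52.0 kcal/mol for the barrier in electronic energy above the minimum at the reactant end of the path at B3LYP-D3(BJ)/def2-SVP in the gas phase came out 4.2 kcal/mol too low.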